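`[CH:3]#[N+:7][O-:5].COC[C:4](C(F)F)=[O:9]>>COC[C@@:4]1(C(F)F)[O:5][N:7]=[CH:3][O:9]1`

`C=C[C:3]#[N+:7][O-:5].COC[C:4](C(F)F)=[O:9]>>C=C[C:3]1=[N:7][O:5][C@@:4](COC)(C(F)F)[O:9]1`

The pair shown is made of two reactions of a single class: from left to right as drawn, a 1,3-dipolar cycloaddition of a nitrile oxide to a carbonyl group each time.

One group separates the two reactions: C3 bears a hydrogen atom in the hydrogen member and a vinyl group in the vinyl member. On the left-hand side of each stand two separate molecules. One is the nitrile oxide, a chain in which C3 is triply bonded to N7 and N7 singly bonded to O5, with a formal positive charge on N7 and a formal negative charge on O5. The other, the same ketone in both members, has C4 doubly bonded to O9 and carries a difluoromethyl group and a methoxymethyl group on C4. On the right-hand side stands a single molecule with a five-membered ring, running C3, N7, O5, C4, O9 and back to C3. Two bonds exist there that the left-hand side lacks, in both members: C3-O9 and O5-C4. C3-N7 drops to a double bond, O9-C4 drops to a single bond, and the formal charges on N7 and O5 are gone. C4 now holds four different substituents: O5, O9 and its two carbon groups. The changed group sits directly on C3, an atom whose bonds change: on the carbon end of the nitrile oxide at the left, and on the ring carbon between N7 and O9 at the right.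

The four reaction energies are computed at B3LYP-D3(BJ)/def2-SVP for the gas phase; one definition serves both members: right-hand side less left-hand side, taken between the separate, relaxed molecules of the two sides; which member has the lower, that is the more negative, reaction energy is said only for differences above 1.0 kcal/mol; neither kind of energy has structures of its own: structures and harmonic frequencies are those of B3LYP-D3(BJ)/def2-SVP; the zero-point-corrected energy of a molecule is its electronic energy together with what its harmonic vibrations hold at absolute zero.

In electronic energy the hydrogen member shows a reaction energy of -35.8 kcal/mol, the vinyl member one of -37.9 kcal/mol; the vinyl member's reaction energy is the lower of the two, by 2.1 kcal/mol.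

The hydrogen member's reaction energy in the zero-point-corrected energy amounts to -30.9 kcal/mol, the vinyl member's to -34.1 kcal/mol; the two differ by 3.2 kcal/mol, with the vinyl member the lower.

The difference, the vinyl member's reaction energy less the hydrogen member's, is what a formal exchange would cost or give: the vinyl member's reaction forwards together with the hydrogen member's backwards.

As the kind of energy changes, the hydrogen member's reaction energy shifts by +4.9 kcal/mol, the vinyl member's by +3.8 kcal/mol; the difference was -2.1 kcal/mol and becomes -3.2 kcal/mol: a change of 1.1 kcal/mol.

For this class the count runs over 42 pairs, which draw on 42 reactions: signs aside, the median is 4.4 kcal/mol for a reaction energy's shift and 1.2 kcal/mol for a difference's change, and 1.5 kcal/mol bounds the change in eight pairs out of ten; ranking is possible in electronic energy for 40 pairs: in the zero-point-corrected energy the ranking comes out the same in 40, opposite in none, too close to call in none; this pair is part of that count.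

If a further pair from the class is to be judged, the difference in the zero-point-corrected energy can be put equal to the one in electronic energy, a rule that is off by 1.5 kcal/mol or less eight times out of ten; the lower member stays the lower in 40 of 40 pairs that can be ranked; one reaction energy alone shifts by 4.4 kcal/mol in the median, at least double the 1.2 kcal/mol of a difference; the 1.5 kcal/mol reflects how the differences scatter, not how accurate the harmonic treatment is.

In this pair the difference changes by 1.1 kcal/mol, within the rule's 1.5 kcal/mol; in electronic energy as in the zero-point-corrected energy, the lower reaction energy belongs to the vinyl member.

How often such an estimate holds was counted on some computed cases of the class; for further cases it may hold less often.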